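How does the oxygen of this peracid end up on the alkene, and where does its hydrogen go?

Good question. Let us start from the drawing: `C[C:1](c1ccccc1F)=[CH2:10].C[C:8](=[O:6])[O:2][OH:4]>>C[C@:1]1(c2ccccc2F)[CH2:10][O:4]1.C[C:8]([OH:6])=[O:2]`. On the alkene, C1 carries a methyl group and a phenyl ring with fluorine at the ortho position, while C10 is a bare methylene end. On the acid side, O4 is the end oxygen. It carries H4 and is joined to O2, and O2 sits on C8, which also bears the carbonyl oxygen O6 and a methyl group.

The step drawn here, read from left to right, is an epoxidation of an alkene by a peracid (the Prilezhaev reaction).

Reading the two sides against each other, C10-O4, C1-O4 and H4-O6 form, and O4-H4 and O4-O2 break.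

From the structures one would expect the methyl group and the ring on C1 to make this alkene a good nucleophile toward the peroxide oxygen, with the ortho fluorine tempering that slightly. The forecaster reasoned that this should put the barrier somewhat below that of a simple alkene. The forecaster argued that a strongly exothermic step should reach its transition state early, with the carbon-oxygen bonds still long. The forecaster expected H4 to stay on O4 through the saddle point and to move to O6 only after the oxygen had left the acid fragment. It concluded that C1-O4 would change ahead of H4-O6. The path should then divide into two stages through a single transition state, oxygen transfer and then proton relay.

Now let us walk the path, with one convention settled at the outset: unless something else is named, an energy here is an electronic energy at B3LYP-D3(BJ)/def2-SVP in the gas phase, and a barrier is counted from the complex of the two partners. Charges are IAO charges and bond orders are Wiberg bond orders in the IAO basis.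

Keep your eye on O4 and H4: at 4% of the stretch of the path in which the bonds change the electronic energy at B3LYP-D3(BJ)/def2-SVP in the gas phase is 12.5 kcal/mol above the complex of the two partners, with C10-O4 at 2.30 Å (bond order 0.08), C1-O4 at 2.56 Å (0.05), H4-O6 at 1.73 Å (0.10), O4-H4 at 0.99 Å (0.75), O4-O2 at 1.51 Å (0.88).

Where does the transition state lie? The transition state comes at 31% of the stretch of the path in which the bonds change. The blind forecast that the transition state would be early holds: judged by how far the bond changes have come at the transition state, 26% on average (under 40% early, over 60% late), the transition state is early; the per cent of the stretch says where it lies on the way, which is another measure.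

Which of the two bonds at O4 has moved on at that point, O4-O2 or C1-O4? At the transition state, C1-O4 is less advanced than O4-O2.

How high is the climb? The calculation gives a 29.7 kcal/mol barrier in electronic energy above the complex of the two partners at ωB97M-V/def2-TZVP//B3LYP-D3(BJ)/def2-SVP in the gas phase. The path's own energies give a 20.4 kcal/mol barrier in electronic energy above the complex of the two partners at B3LYP-D3(BJ)/def2-SVP in the gas phase. The blind forecast of 16.0 kcal/mol for the barrier in electronic energy above the complex of the two partners at B3LYP-D3(BJ)/def2-SVP in the gas phase came out 4.4 kcal/mol too low.

Do the bonds change together or one after the other? Along the path O4-O2 changes before C1-O4, and along the path H4-O6 lags behind C10-O4. What about the proton itself? Along the path H4-O6 and O4-H4 change together. On the pair C1-O4 and H4-O6, the blind forecast that C1-O4 would change before H4-O6 along the path stays open: the calculation does not settle it. As for the shape of the path, the forecast that the path would run in two stages does not hold: along the path the bonds change in one stage.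

Now turn to H4 and O6 once more: at 96% of the stretch of the path in which the bonds change the electronic energy at B3LYP-D3(BJ)/def2-SVP in the gas phase is 23.8 kcal/mol below the complex of the two partners, with C10-O4 at 1.40 Å (bond order 0.96), C1-O4 at 1.77 Å (0.70), H4-O6 at 1.00 Å (0.70), O4-H4 at 1.59 Å (0.16), O4-O2 at 2.41 Å (0.02).

The point at 96% of that stretch is not the path's end: its energy stands 25.9 kcal/mol above the minimum at the product end of the path. The calculation gives a reaction energy in electronic energy between the minima at the two ends of the path at B3LYP-D3(BJ)/def2-SVP in the gas phase that comes to -49.7 kcal/mol.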